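Notes to self on the fragmentation of `[H]/N=C(\O)C[N:6](C)[CH2:4][NH2:8]`. What is drawn: C4 is a methylene carbon that sits between two nitrogens. On one side is N8, a primary amino group. On the other side is N6, a tertiary amine nitrogen that also carries a methyl group and a methylene arm running to the carbon with the hydroxyl group and the imine nitrogen. H4 is one of the two hydrogens on C4.

The products are `[NH2+:8]=[CH-:4]` and `[H]/N=C(\O)C[NH:6]C`. Reading the two sides against each other: C4-N6 breaks, C4-H4 breaks, and N6-H4 forms. So H4 moves from the carbon to the very nitrogen that leaves it, and C4, H4 and N6 make a three-membered ring at the transition state. N8 stays on C4 and lies outside that ring. In the small fragment C4 keeps one hydrogen and is drawn with a negative formal charge next to a positive N8.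

Before any numbers, the blind forecast. The forecaster reasoned that moving a hydrogen onto a leaving nitrogen should be costly, since a strong single bond to nitrogen would have to be cut with only partial repayment from the new bond to H4. It expected a very high barrier on those grounds. The forecaster thought the lone pair on N8 would push into C4 and weaken the link to N6, so that this link should stretch first and H4 should swing across only afterwards. From that lag it expected a path with two recognisable phases over a single saddle point. The forecaster also reasoned that the saddle point should look like the products and so should lie late.

Conventions for everything below: energies are given in electronic energy at B3LYP-D3(BJ)/def2-SVP in the gas phase, unless something else is named, and a barrier is counted from the minimum at the reactant end of the path; bond orders are Wiberg bond orders in the IAO basis and charges are IAO charges.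

Now walk the path from the reactant end. The thing to look at on the way up is how the three ring contacts stand relative to their starting values. In the calculation, 24% into the stretch of the path in which the bonds change, the electronic energy at B3LYP-D3(BJ)/def2-SVP in the gas phase stands at 34.2 kcal/mol above the minimum at the reactant end of the path; N6-H4 is 2.31 Å long (bond order 0.00), C4-H4 is 1.10 Å long (0.94), C4-N6 is 2.06 Å long (0.68).

Where is the top? The computed path shows that the transition state lies at 60% of the stretch of the path in which the bonds change. The height there comes out as a barrier of 62.3 kcal/mol in electronic energy above the minimum at the reactant end of the path at B3LYP-D3(BJ)/def2-SVP in the gas phase. A single point on the same geometry yields a barrier of 70.0 kcal/mol in electronic energy above the minimum at the reactant end of the path at ωB97M-V/def2-TZVP//B3LYP-D3(BJ)/def2-SVP in the gas phase. On the height, the blind forecast of 62.0 kcal/mol for the barrier in electronic energy above the minimum at the reactant end of the path at B3LYP-D3(BJ)/def2-SVP in the gas phase came out 0.3 kcal/mol too low, which counts as a hit. As for where the saddle sits, the blind forecast that the transition state would be late does not hold: judged by how far the bond changes have come, the transition state is central.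

What about the three ring bonds at the top? There, at the transition state, C4-H4 is less advanced than C4-N6, and at the transition state, N6-H4 is less advanced than C4-N6. The midpoints of change are worth noting too: C4-N6 reaches half of its change at 54% of the stretch of the path in which the bonds change, while C4-H4 reaches half of its change at 63% of that stretch. The sequence question: the blind forecast that C4-N6 would change before C4-H4 along the path has the numbers leaning in its favour: they put C4-N6 ahead, though not by enough on every measure for a firm call.

Past the saddle, check where H4 now sits and what remains between C4 and N6. On this side, 74% into the stretch of the path in which the bonds change, the electronic energy at B3LYP-D3(BJ)/def2-SVP in the gas phase stands at 54.8 kcal/mol above the minimum at the reactant end of the path; N6-H4 is 1.07 Å long (bond order 0.69), C4-H4 is 1.56 Å long (0.23), C4-N6 is 2.43 Å long (0.23).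

The blind forecast that the path would run in two stages does not hold: the path runs in one stage.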